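I start with what is drawn. The reactant is `C=[C:5]([N:7]=[C:6](O)O)[NH2:8]`. C5 carries a terminal methylene group, the amino nitrogen N8 and the nitrogen N7. N7 is doubly bonded to C6, and C6 carries two hydroxyl groups. The product is `C=[C:5]=[N:7][C:6](O)(O)[NH2:8]`. There N8 sits on C6, beside the two hydroxyl groups, and C5 is doubly bonded to the methylene carbon and to N7.

I list the changes. C6-N8 forms. C5-N8 breaks. C6-N7 drops to a single bond. C5-N7 rises to a double bond. The amino group moves from one carbon to the other across N7. The reacting atoms C5, N7, C6 and N8 close a ring of four atoms at the transition state.

Now the expectations, read from the structures alone. The forecaster reasoned that N8 would use its lone pair on C6, a carbon it thought to be electrophilic between two hydroxyl groups and an imine nitrogen. The forecaster judged this attack to be the easy part, and it thought the cleavage at C5 would be the hard part. It therefore expected the new bond to advance well before the old one gives way. The forecaster pictured a ring-like region where both bonds to N8 would be present, so that the path would run in two stages over one transition state. The forecaster held that the product would lie above the reactant, and it expected a late transition state for that reason. The forecaster argued that a four-membered ring would give poor orbital overlap, so the barrier should be high in its view.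

I fix my conventions and commit to them. For the energies, barriers are counted from the minimum at the reactant end of the path; unless something else is named they are given in electronic energy, in the gas phase, at B3LYP-D3(BJ)/def2-SVP. For the bonds, charges are IAO charges and bond orders are Wiberg bond orders in the IAO basis.

Now I walk the path from the reactant end. I watch the two bonds to N8, and I stop where N8 is drawing close to C6. The calculation gives this much: at 24% of the stretch of the path in which the bonds change the electronic energy at B3LYP-D3(BJ)/def2-SVP in the gas phase is 50.0 kcal/mol above the minimum at the reactant end of the path, with C6-N8 at 1.88 Å (bond order 0.40), C5-N8 at 1.49 Å (0.93).

Next question: where is the top? I keep my eye on the old bond at C5 as I go on. On the position, the blind forecast that the transition state would be late holds: judged by how far the bond changes have come, the transition state is late. How do the two bonds to N8 stand there relative to each other? By the calculation, at the transition state, C6-N8 is further along than C5-N8. On the sequence, the blind forecast that C6-N8 would change before C5-N8 along the path holds: along the path C6-N8 changes before C5-N8. On the shape of the path, the forecast that the path would run in two stages holds: the path runs in two stages through a single transition state, with no minimum between them.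

How high is the top? The calculation gives a barrier of 61.0 kcal/mol in electronic energy above the minimum at the reactant end of the path at B3LYP-D3(BJ)/def2-SVP in the gas phase. On the same geometries the calculation gives a barrier of 56.6 kcal/mol in electronic energy above the minimum at the reactant end of the path at ωB97M-V/def2-TZVP//B3LYP-D3(BJ)/def2-SVP in the gas phase. As for the height, the blind forecast of 42.0 kcal/mol for the barrier in electronic energy above the minimum at the reactant end of the path at B3LYP-D3(BJ)/def2-SVP in the gas phase came out 19.0 kcal/mol too low.

One more stop, at the product end of the stretch. I look at N8 once more, now on the side of C6, and at what remains between it and C5. The calculation places the atoms so: at 99% of the stretch of the path in which the bonds change the electronic energy at B3LYP-D3(BJ)/def2-SVP in the gas phase is 43.7 kcal/mol above the minimum at the reactant end of the path, with C6-N8 at 1.46 Å (bond order 0.98), C5-N8 at 2.27 Å (0.06).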